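`CN(C)[CH2:7][CH2:9][N+:5](C)(C)[O-:6]`

The bonds to make and break, H7-O6, H7-C7 and C9-N5, can be read from the reaction as drawn: `CN(C)[CH2:7][CH2:9][N+:5](C)(C)[O-:6]>>CN(C)[CH:7]=[CH2:9].C[N:5](C)[OH:6]`. As drawn, from left to right, this step is a Cope elimination. The reactant `CN(C)[CH2:7][CH2:9][N+:5](C)(C)[O-:6]` is an amine oxide on a two-carbon chain. N5 carries two methyl groups, O6 and C9; it bears the formal positive charge and O6 the formal negative one. C9 is a methylene carbon joined to C7, and C7 carries H7, a second hydrogen and a dimethylamino nitrogen. Two neutral molecules stand on the product side. One is the enamine `[CH2:9]=[CH:7]N(C)C`, with the dimethylamino nitrogen on C7; here C7-C9 rises to a double bond, and C9 is its methylene end. The other is dimethylhydroxylamine `C[N:5](C)[OH:6]`, where O6 carries the former H7. H7 passes from C7 to O6: H7-O6 forms and H7-C7 breaks. C9-N5 breaks as well, which parts the two products. All energies are electronic energies in the gas phase; a reaction energy is the difference between the separate, relaxed molecules of the two sides; both levels are run on one set of geometries, from B3LYP-D3(BJ)/def2-SVP. This step's reaction energy reads 0.8 kcal/mol at B3LYP-D3(BJ)/def2-SVP and -1.7 kcal/mol at B3LYP-D3(BJ)/def2-TZVP; the shift is -2.5 kcal/mol; so the reaction energy changes sign with the level. Over 61 counted steps of this class, the shift has a median of -3.0 kcal/mol, eight of ten from -4.3 kcal/mol to -2.0 kcal/mol; this step is among those counted and lies inside that span. With a further step of this class in hand, the reaction energy at B3LYP-D3(BJ)/def2-TZVP is estimated as the one at B3LYP-D3(BJ)/def2-SVP less 3.0 kcal/mol; 1.3 kcal/mol is the margin, that span's farthest reach from its median; it is the shift's spread that the margin measures: how near either level comes to the true value is another matter. Worked on this step, 0.8 kcal/mol less 3.0 kcal/mol makes -2.2 kcal/mol, where B3LYP-D3(BJ)/def2-TZVP gives -1.7 kcal/mol; the difference, 0.5 kcal/mol, is inside the margin.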